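`Br[C:6]#[N+:5][O-:1].CC(=O)/[CH:2]=[CH:4]/C(F)(F)F>>CC(=O)[C@@H:2]1[O:1][N:5]=[C:6](Br)[C@H:4]1C(F)(F)F`

`Br[C:6]#[N+:5][O-:1].CC(=O)/[CH:2]=[CH:4]/C(C)C>>CC(=O)[C@H:2]1[O:1][N:5]=[C:6](Br)[C@@H:4]1C(C)C`

One class holds both reactions shown: taken from left to right as drawn, either one is a 1,3-dipolar cycloaddition of a nitrile oxide to an alkene.

In both the trifluoromethyl member and the isopropyl member, the left-hand side holds the same nitrile oxide, `[O-:1][N+:5]#[C:6]Br`, with bromine on C6, a triple bond between C6 and N5, a positive formal charge on N5 and a negative one on O1. Beside it stands an open-chain alkene, with C2 double-bonded to C4 and an acetyl group on C2. The right-hand side of each member is a single neutral molecule, whose five-membered ring runs from C2 through O1, N5, C6 and C4 and back to C2. Two bonds stand on that side that the left-hand side lacks: C6-C4 and O1-C2. No connection between two atoms is gone: C4-C2 drops to a single bond, and C6-N5 is drawn as a double bond in place of the triple bond. The trifluoromethyl member carries a trifluoromethyl group on C4, and the isopropyl member carries an isopropyl group there. On either side this group stands directly on C4, one of the atoms whose bonds change: an alkene carbon on the left-hand side, a ring carbon bonded to C6 and C2 on the right-hand side.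

Either member's reaction energy is a difference between the separate, relaxed molecules of the two sides: right-hand side less left-hand side; the four reaction energies are electronic energies, computed for the gas phase; structures are not part of the comparison: reactants and products are those optimised at B3LYP-D3(BJ)/def2-SVP for both levels; a difference of 1.0 kcal/mol or less is too close to call; above that, the lower reaction energy is the more negative or less positive one.

At B3LYP-D3(BJ)/def2-SVP the reaction energy of the trifluoromethyl member is -49.7 kcal/mol and that of the isopropyl member -50.1 kcal/mol: too close to call, the difference being 0.4 kcal/mol.

Taken at B3LYP-D3(BJ)/def2-TZVP, the reaction energy is -44.8 kcal/mol in the trifluoromethyl member's case and -46.3 kcal/mol in the isopropyl member's: a difference of 1.5 kcal/mol, and the isopropyl member lies lower.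

The difference, the isopropyl member's reaction energy less the trifluoromethyl member's, is what a formal exchange would cost or give: the isopropyl member's reaction forwards together with the trifluoromethyl member's backwards.

As the level changes, the trifluoromethyl member's reaction energy shifts by +4.9 kcal/mol, the isopropyl member's by +3.8 kcal/mol; the difference between the two changes by 1.1 kcal/mol, from -0.4 kcal/mol to -1.5 kcal/mol.

For this class the count runs over 865 pairs, which draw on 961 reactions: signs aside, the median is 4.4 kcal/mol for a reaction energy's shift and 0.5 kcal/mol for a difference's change, and 0.9 kcal/mol bounds the change in eight pairs out of ten; a lower member is named at B3LYP-D3(BJ)/def2-SVP in 624 pairs; at B3LYP-D3(BJ)/def2-TZVP that member stays lower in 541, gives way in none, and the call is too close in 83; the pairs counted for the class include this pair.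

Given a further pair from this class, estimate the difference at B3LYP-D3(BJ)/def2-TZVP by the one at B3LYP-D3(BJ)/def2-SVP; eight times out of ten the two lie within 0.9 kcal/mol; the ranking is kept in 541 of 624 ranked pairs; for a single reaction energy the median shift is 4.4 kcal/mol: at least twice a difference's 0.5 kcal/mol; agreement between the two settings is counted; the accuracy of either level is a separate matter.

For this pair the rule is off by 1.1 kcal/mol, a miss outside the 0.9 kcal/mol that covers eight pairs in ten; at B3LYP-D3(BJ)/def2-SVP no lower member can be named, while at B3LYP-D3(BJ)/def2-TZVP the isopropyl member lies lower.

How often such an estimate holds was counted on some computed cases of the class; for further cases it may hold less often.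

With the geometries unchanged, a better level, ωB97M-V/def2-TZVP, gives reaction energies of -56.5 kcal/mol for the trifluoromethyl member and -57.7 kcal/mol for the isopropyl member.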